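Let us take one saddle point and ask what its barrier really is. Look at the two reactants in this scheme: `Clc1ccc([N:6]=[N+:5]=[N-:8])cc1.N#C[C:4](C#N)=[CH2:2]>>N#C[C:4]1(C#N)[N:6](c2ccc(Cl)cc2)[N:5]=[N:8][CH2:2]1`. N6 carries the chlorinated benzene ring, N5 is the central nitrogen of the chain with its positive charge, and N8 is the free end with the negative charge. On the other partner, C4 carries two cyano groups, C2 is a methylene end, and a double bond joins them.

What has to happen? In the product, N6-C4 and N8-C2 are the two new bonds. The nitrogen with the ring is now joined to the carbon with the two cyano groups, the methylene end is joined to the terminal nitrogen, and a ring of five atoms closes. C4-C2 drops to a single bond, and N6-N5 drops to a single bond. As drawn, from left to right, this step is a 1,3-dipolar cycloaddition of an azide to an alkene.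

So how high is the barrier? You need to ask two things at once: counted from where, and by which method? First fix the convention: what follows is electronic energy at ωB97M-V/def2-TZVP on geometries from B3LYP-D3(BJ)/def2-SVP in the gas phase, with each barrier counted from the separated molecules, wherever nothing else is named. On that footing the saddle point has a barrier that comes to 17.9 kcal/mol in electronic energy above the separated molecules at ωB97M-V/def2-TZVP//B3LYP-D3(BJ)/def2-SVP in the gas phase.

Is that the whole answer? Two molecules can also settle into a complex, and that complex is a starting point of its own. Take it as the zero, and the same saddle point carries a barrier that comes to 22.8 kcal/mol in electronic energy above the complex of the two partners at ωB97M-V/def2-TZVP//B3LYP-D3(BJ)/def2-SVP in the gas phase. How far apart do the two zeros lie? Counted from the complex of the two partners the barrier in electronic energy at B3LYP-D3(BJ)/def2-SVP in the gas phase is 7.0 kcal/mol higher than counted from the separated molecules. The depth of the complex is no sharp number here: in a double-zeta basis close partners borrow each other's basis functions, and that lowers both the complex and the transition state by a few kcal/mol against the separated molecules.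

Now hold every structure where it is and change the method that supplies the energy. What does the barrier do? The barrier in electronic energy above the separated molecules in the gas phase, always with the saddle point and the minima on both sides as optimised at B3LYP-D3(BJ)/def2-SVP, comes to 10.6 kcal/mol at B3LYP-D3(BJ)/def2-SVP, 9.2 kcal/mol at B3LYP-D3(BJ)/6-31G(d), 16.7 kcal/mol at M06-2X/6-311+G(d,p), 16.5 kcal/mol at ωB97X-D/6-311+G(d,p) and 17.9 kcal/mol at ωB97M-V/def2-TZVP. You can also line each one up against the level that made the geometries. In one direction, set against B3LYP-D3(BJ)/def2-SVP, B3LYP-D3(BJ)/6-31G(d)//B3LYP-D3(BJ)/def2-SVP lowers the barrier, counted from the separated molecules, by 1.4 kcal/mol; both barriers are in electronic energy in the gas phase. In the other direction, set against B3LYP-D3(BJ)/def2-SVP, M06-2X/6-311+G(d,p)//B3LYP-D3(BJ)/def2-SVP raises the barrier, counted from the separated molecules, by 6.1 kcal/mol; both barriers are in electronic energy in the gas phase. Likewise, set against B3LYP-D3(BJ)/def2-SVP, ωB97X-D/6-311+G(d,p)//B3LYP-D3(BJ)/def2-SVP raises the barrier, counted from the separated molecules, by 5.9 kcal/mol; both barriers are in electronic energy in the gas phase.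

And where does the step lead? The step has a -9.1 kcal/mol reaction energy in electronic energy between the minima at the two ends of the path at B3LYP-D3(BJ)/def2-SVP in the gas phase. It also has a -15.1 kcal/mol reaction energy in electronic energy between the minima at the two ends of the path at ωB97M-V/def2-TZVP//B3LYP-D3(BJ)/def2-SVP in the gas phase.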